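`C/C=C/[CH:7]=[CH:2]\[CH:8]=[C:4](\C(=O)OC)[CH3:5]`

H5-C7 and H5-C5 are the bonds to make and break in `C/C=C/[CH:7]=[CH:2]\[CH:8]=[C:4](\C(=O)OC)[CH3:5]>>C/C=C/[CH2:7]/[CH:2]=[CH:8]\[C:4](C(=O)OC)=[CH2:5]`. The step drawn here, read from left to right, is a [1,5]-sigmatropic hydrogen shift. What are you looking at on the left? It is an open chain with three carbon-carbon double bonds in a row, each pair joined by a single bond, and it carries a methyl ester. Start at C5: it is a methyl carbon, and H5 is one of its three hydrogens. C5 is bonded to C4, and C4 carries the ester group and a double bond to C8. From C8 a single bond leads to C2, and C2 has a double bond to C7. And what does C7 bear? It has one hydrogen and a propenyl chain, which ends in a methyl group. Between which atoms does the hydrogen pass? H5 leaves C5 and binds to C7, at the other end of the five-carbon stretch C5, C4, C8, C2, C7. What happens along that stretch? C5-C4 rises to a double bond and C4-C8 drops to a single bond; C8-C2 rises to a double bond and C2-C7 drops to a single bond. In the product, C5 is a methylene end with two hydrogens, and C7 is a saturated carbon bearing the former H5, a second hydrogen and the propenyl chain. In this class one molecule passes through the saddle point; its barriers here are measured from the reactant at its lowest located minimum, at B3LYP-D3(BJ)/def2-SVP, on that level's own geometries and harmonic frequencies, the gas ideal at 1 atm, 298.15 K. To the electronic barrier are added the changes in zero-point energy and thermal enthalpy and the entropy term, which is minus the temperature times the change in entropy. This step's barrier goes from 42.7 kcal/mol in electronic energy to 40.8 kcal/mol in free energy: by -1.9 kcal/mol. Over 646 counted steps of the class: a median correction of -1.8 kcal/mol, -2.9 kcal/mol to -1.1 kcal/mol for four in five; this step's correction lies inside that range. Taking 1.8 kcal/mol off the electronic barrier of each of these steps gave the one in free energy to within 1.1 kcal/mol in at least four cases in five: the margin to keep. Tried on this step: 42.7 kcal/mol with 1.8 kcal/mol taken off comes to 40.9 kcal/mol; the calculation gives 40.8 kcal/mol: 0.1 kcal/mol off, inside the margin.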